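`CC(=O)/[CH:8]=[N+:6](/C)[O-:2].C[C:7](C1CC1)=[CH2:3]`

I start with the groups. C8 carries an acetyl group and a hydrogen, and it is double-bonded to N6. N6 carries a methyl group and O2; it has the formal positive charge, and O2 has the negative one. C7 carries a methyl group and a cyclopropyl group. C3 is a bare methylene end, double-bonded to C7.

Here is the step as drawn: `CC(=O)/[CH:8]=[N+:6](/C)[O-:2].C[C:7](C1CC1)=[CH2:3]>>CC(=O)[C@H:8]1[N:6](C)[O:2][C@:7](C)(C2CC2)[CH2:3]1`.

As drawn, from left to right, this step is a 1,3-dipolar cycloaddition of a nitrone to an alkene.

Two bonds form: C8-C3 and O2-C7. C8-N6 drops to a single bond. C3-C7 drops to a single bond. The new ring holds C8, N6, O2, C7 and C3, so it has five atoms. That settles the bonds.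

What should the climb cost? The forecaster reasoned that the acetyl group should lower the frontier orbital energies of the nitrone. It reasoned that the alkyl groups on C7 should make the alkene electron-rich. The forecaster judged that this pairing should favour the addition. The forecaster also judged that the approach of O2 to C7 should raise the barrier somewhat.

What should the step release? The forecaster expected energy to come free when one carbon-carbon pi bond and the nitrone pi system are traded for two new sigma bonds. It expected the new five-membered ring and the lost conjugation between the acetyl group and the nitrone to offset part of that.

I fix my convention now: unless something else is named, barriers are counted from the separated molecules and given in electronic energy, in the gas phase, at ωB97M-V/def2-TZVP//B3LYP-D3(BJ)/def2-SVP.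

The saddle point comes out with a barrier of 12.0 kcal/mol at ωB97M-V/def2-TZVP//B3LYP-D3(BJ)/def2-SVP in the gas phase, in electronic energy, above the separated molecules.

Concerning that climb, the blind forecast of 14.5 kcal/mol for the barrier in electronic energy above the separated molecules at ωB97M-V/def2-TZVP//B3LYP-D3(BJ)/def2-SVP in the gas phase came out 2.5 kcal/mol too high.

I take the kinds of energy in turn. Zero-point energy brings a barrier of 13.1 kcal/mol at ωB97M-V/def2-TZVP//B3LYP-D3(BJ)/def2-SVP in the gas phase, in electronic energy with zero-point energy, above the separated molecules.

The enthalpy of activation is the heat that must go in at constant pressure to bring the reactants to the saddle point.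

Enthalpy brings a barrier of 12.6 kcal/mol at ωB97M-V/def2-TZVP//B3LYP-D3(BJ)/def2-SVP in the gas phase, in enthalpy, above the separated molecules.

Free energy comes next, and the harmonic treatment gives a barrier of 26.6 kcal/mol at ωB97M-V/def2-TZVP//B3LYP-D3(BJ)/def2-SVP in the gas phase, in free energy (harmonic, 1 atm), above the separated molecules.

The other standard state gives a barrier of 24.7 kcal/mol at ωB97M-V/def2-TZVP//B3LYP-D3(BJ)/def2-SVP in the gas phase, in free energy (harmonic, 1 M), above the separated molecules.

The low modes after Grimme give a barrier of 27.0 kcal/mol at ωB97M-V/def2-TZVP//B3LYP-D3(BJ)/def2-SVP in the gas phase, in free energy (low modes after Grimme, 1 atm), above the separated molecules.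

With the low modes and the other standard state I arrive at a barrier of 25.1 kcal/mol at ωB97M-V/def2-TZVP//B3LYP-D3(BJ)/def2-SVP in the gas phase, in free energy (low modes after Grimme, 1 M), above the separated molecules.

Up to here I have counted from the separated molecules. The two partners also form a complex, and that minimum is a starting point of its own.

From the complex I have a barrier of 18.5 kcal/mol at ωB97M-V/def2-TZVP//B3LYP-D3(BJ)/def2-SVP in the gas phase, in electronic energy, above the complex of the two partners.

The free-energy counterpart is a barrier of 20.5 kcal/mol at ωB97M-V/def2-TZVP//B3LYP-D3(BJ)/def2-SVP in the gas phase, in free energy (low modes after Grimme, 1 M), above the complex of the two partners.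

How far apart do the two zeros lie?

Counted from the complex of the two partners the barrier in electronic energy at B3LYP-D3(BJ)/def2-SVP in the gas phase is 8.1 kcal/mol higher than counted from the separated molecules. The depth of the complex is no sharp number here: in a double-zeta basis close partners borrow each other's basis functions, and that lowers both the complex and the transition state by a few kcal/mol against the separated molecules.

Where does the step lead?

The path shows a reaction energy of -20.5 kcal/mol at B3LYP-D3(BJ)/def2-SVP in the gas phase, in electronic energy, between the minima at the two ends of the path.

The step has a reaction energy of -28.2 kcal/mol at ωB97M-V/def2-TZVP//B3LYP-D3(BJ)/def2-SVP in the gas phase, in electronic energy, between the minima at the two ends of the path.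

The reaction has a reaction energy of -34.7 kcal/mol at ωB97M-V/def2-TZVP//B3LYP-D3(BJ)/def2-SVP in the gas phase, in electronic energy, between the separate, relaxed molecules of the two sides.

The blind forecast of -30.0 kcal/mol for the reaction energy in electronic energy between the separate, relaxed molecules of the two sides at ωB97M-V/def2-TZVP//B3LYP-D3(BJ)/def2-SVP in the gas phase came out 4.7 kcal/mol too high.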